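`CC(=O)/[CH:2]=[N+:5](/C)[O-:1].CCC[CH:3]=[CH2:4]`

Which quantity changes along with the barrier when the group on C3 of the alkene is swapped across these seven cycloadditions?

Let us begin with the drawings and come to energies only once we know which atoms we are talking about. All seven members use one and the same dipole, `CC(=O)/[CH:2]=[N+:5](/C)[O-:1]`. Its C2 bears an acetyl group and one hydrogen, and it is joined by a double bond to N5. N5 bears a methyl group and a formal positive charge, and O1, attached to N5, bears a formal negative charge. So the acetyl group sits directly on a reacting atom of the dipole, while the methyl group sits on its middle atom, N5, which takes up no new bond.

The alkene is the partner that varies. Here is the propyl member as a whole reaction: `CC(=O)/[CH:2]=[N+:5](/C)[O-:1].CCC[CH:3]=[CH2:4]>>CCC[C@H:3]1[O:1][N:5](C)[C@@H:2](C(C)=O)[CH2:4]1`. In this alkene C3 bears the propyl group and one hydrogen, and C4 is a bare methylene end. Reading across the arrow, two bonds form: C2-C4 and O1-C3. C2-N5 drops to a single bond, and C4-C3 drops to a single bond. The reacting atoms form a ring of five atoms at the transition state. In the drawn product, O1, N5, C2, C4 and C3 are linked in one ring, with the propyl group still on C3 and the acetyl group still on C2.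

Every member carries the same labels on these atoms and makes the same two new bonds. The varied group always stands on C3, directly on a reacting atom, and in the product it sits next to O1. C4 carries only hydrogens in every alkene.

Now sort the members by the atom that joins the varied group to C3. Three attach through carbon: the propyl member drawn above, the cyclopropyl member with `[CH2:4]=[CH:3]C1CC1`, and the methoxymethyl member with `[CH2:4]=[CH:3]COC`. The propyl and cyclopropyl groups hold only carbon and hydrogen, whereas the methoxymethyl group has an oxygen one carbon away from C3. Two attach through nitrogen, and in both that nitrogen also bears an acetyl group: the acetamido member with `C=CNC(C)=O`, which keeps a hydrogen on the nitrogen, and the acetyl(methyl)amino member with `C=CN(C)C(C)=O`, which has a methyl group there. One attaches through oxygen, the isopropoxy member with `C=COC(C)C`. One attaches through boron, the dimethoxyboryl member with `C=CB(OC)OC`, whose boron carries two methoxy groups.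

With the structures sorted, three questions lie open. How high is the barrier for each member? Where on the path does each transition state stand? And which distance between the reacting atoms changes along with the barrier?

Take the barriers in the groups we just made. Unless something else is named, an energy here is an electronic energy at ωB97M-V/def2-TZVP on geometries from B3LYP-D3(BJ)/def2-SVP in the gas phase and a barrier is counted from the separated molecules. The members are compared by their exo transition states, and the endo ones are left out. Our drawn example comes out with a barrier for the propyl member of 11.8 kcal/mol in electronic energy above the separated molecules at ωB97M-V/def2-TZVP//B3LYP-D3(BJ)/def2-SVP in the gas phase. For the two other members attached through carbon, the barrier in electronic energy above the separated molecules at ωB97M-V/def2-TZVP//B3LYP-D3(BJ)/def2-SVP in the gas phase for the cyclopropyl member, 11.7 kcal/mol, and that for the methoxymethyl member, 11.8 kcal/mol, are about the same. Now set one of the nitrogen members beside the oxygen member: the barrier in electronic energy above the separated molecules at ωB97M-V/def2-TZVP//B3LYP-D3(BJ)/def2-SVP in the gas phase for the isopropoxy member, 10.5 kcal/mol, and that for the acetamido member, 10.4 kcal/mol, are about the same. The second nitrogen member has a barrier for the acetyl(methyl)amino member of 10.9 kcal/mol in electronic energy above the separated molecules at ωB97M-V/def2-TZVP//B3LYP-D3(BJ)/def2-SVP in the gas phase. That leaves the boron member. The lowest barrier in electronic energy above the separated molecules at ωB97M-V/def2-TZVP//B3LYP-D3(BJ)/def2-SVP in the gas phase in the series is 8.3 kcal/mol, for the dimethoxyboryl member. Across all seven, the calculation spans a range of 3.5 kcal/mol between the lowest and the highest value of the barrier in electronic energy above the separated molecules at ωB97M-V/def2-TZVP//B3LYP-D3(BJ)/def2-SVP in the gas phase in the series.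

Now the place of each transition state on the path. Bond orders are Wiberg bond orders in the IAO basis, at B3LYP-D3(BJ)/def2-SVP. In the calculation, the transition state of the propyl member is early, the transition state of the isopropoxy member is early and the transition state of the acetamido member is early. Also, the transition state of the cyclopropyl member is early, the transition state of the methoxymethyl member is early and the transition state of the acetyl(methyl)amino member is early. The seventh member remains: the transition state of the dimethoxyboryl member is central. Its two new bonds can be read one at a time: C2-C4 has made 47% of its change in bond order at the transition state of the dimethoxyboryl member, and O1-C3 has made 36% of its change in bond order. Go back to the members attached through carbon and set the two new bonds side by side: at the transition state of the propyl member, C2-C4 and O1-C3 are about equally far along, and C2-C4 and O1-C3 are about equally far along at the transition state of the methoxymethyl member. Then look at the pair attached through nitrogen, starting with the one that keeps its hydrogen: C2-C4 has made 46% of its change in bond order at the transition state of the acetamido member, and O1-C3 has made 31% of its change in bond order. The partner with the methyl group on that nitrogen comes next: C2-C4 has made 47% of its change in bond order at the transition state of the acetyl(methyl)amino member, and O1-C3 has made 32% of its change in bond order.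

Bond orders are one way to read a transition state, and distances are another. We keep the same groups. With carbon on C3, the optimised structures have C2-C4 at 2.17 Å and O1-C3 at 2.10 Å at the transition state of the propyl member, C2-C4 at 2.13 Å and O1-C3 at 2.14 Å at the transition state of the cyclopropyl member and C2-C4 at 2.17 Å and O1-C3 at 2.09 Å at the transition state of the methoxymethyl member. With nitrogen on C3, they have C2-C4 at 2.06 Å and O1-C3 at 2.25 Å at the transition state of the acetamido member and C2-C4 at 2.06 Å and O1-C3 at 2.23 Å at the transition state of the acetyl(methyl)amino member. With oxygen on C3, the structure has C2-C4 at 2.14 Å and O1-C3 at 2.19 Å at the transition state of the isopropoxy member. With boron on C3, it has C2-C4 at 2.07 Å and O1-C3 at 2.17 Å at the transition state of the dimethoxyboryl member.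

Does the C2-C4 distance go along with the barrier across these seven members?

Among the seven members, in every pair that differs in both, the lower barrier in electronic energy above the separated molecules at ωB97M-V/def2-TZVP//B3LYP-D3(BJ)/def2-SVP in the gas phase goes with the shorter C2-C4 distance at the transition state; in five further pairs the barrier differs though that distance does not.

The second new bond comes next.

And the O1-C3 distance?

Among the seven members, in eight of the ten pairs that differ in both, the lower barrier in electronic energy above the separated molecules at ωB97M-V/def2-TZVP//B3LYP-D3(BJ)/def2-SVP in the gas phase goes with the longer O1-C3 distance at the transition state, in the other two with the shorter; in two further pairs the barrier differs though that distance does not.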